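Which bonds change in `CC(N)=[C:7]=[C:5]([NH2:9])[CH3:4]>>C/C(N)=[C:7](\[C-:5]=[NH2+:9])[CH3:4]`, and how high is the barrier of that step?

One bond has to be made, C4-C7, and one has to be broken, C4-C5. A class here gathers steps in which the same bonds change; in this step a carbon-carbon bond forms, a carbon-carbon bond breaks, a carbon-nitrogen single bond becomes a double bond and a carbon-carbon double bond becomes a single bond; its fellow members are steps that start from one molecule, from a public data set, recomputed here. Membership goes by the changing bonds and by which of them share an atom, not by what else the molecule bears; the largest member has 10 non-hydrogen atoms.

Start with the reactant. It is an allene: three carbons in a row joined by two double bonds, with C7 in the middle and bearing no substituent of its own. C5 stands at one end of that row and bears the amino nitrogen N9 and the methyl carbon C4. The other end is an unlabelled carbon with a methyl group and an amino group of its own. No atom of the reactant carries a formal charge.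

At the saddle point three of the four labelled atoms form a ring, C4, C5 and C7, and N9 lies outside it.

In the product, C5-N9 rises to a double bond and C5-C7 drops to a single bond. C7 now bears the methyl carbon C4, the carbon C5 and a double bond to the unlabelled carbon. C5 has no hydrogen and is bonded to C7 and N9, and it carries a formal negative charge. N9, with its two hydrogens, carries a formal positive charge.

Both barriers count from the minimum at the reactant end of the path, at B3LYP-D3(BJ)/def2-SVP, with geometries and harmonic frequencies of that level, as an ideal gas at 298.15 K and 1 atm; in this class one molecule passes through the saddle point. A free energy of activation holds more than the electronic barrier: the changes in zero-point energy and thermal enthalpy, and the entropy change times minus the temperature. In electronic energy the barrier is 70.1 kcal/mol, in free energy 67.6 kcal/mol: this step's correction comes to -2.5 kcal/mol. By itself the entropy term is -0.1 kcal/mol: on one molecule's way to the saddle point, translation and nearly all rotation stay as they were. 110 steps of the class are counted: their median correction is -1.6 kcal/mol, and four of five run from -2.5 kcal/mol to -0.8 kcal/mol; this step's correction lies at the lower end of that range. On a further step of the class take 1.6 kcal/mol off the electronic barrier and keep a margin of 0.9 kcal/mol: that held in at least four of five counted steps. On this step the rule predicts 68.5 kcal/mol, the calculation finds 67.6 kcal/mol, 0.9 kcal/mol away, inside the margin.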